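Question: for the rearrangement of `C=CCN(C)C(=O)O` into `CN1CC1CC(=O)O`, how high is the barrier, how long are the two changing bonds at nitrogen at the saddle point, and where on the path does the saddle point lie?

The forecaster could see the two drawn structures, the list of bonds that change, the level of theory and the medium. It could see no energy, no distance and no bond order of the calculation. The labelled reaction is `C[N:4](C[CH:3]=[CH2:9])[C:6](=O)O>>C[N:4]1C[CH:3]1[CH2:9][C:6](=O)O`. In the reactant, N4 carries a methyl group, the carboxyl carbon C6 and a methylene group that leads on to the alkene carbons C3 and C9. In the product, N4 and C3 share a three-membered ring with that methylene group, and C9 has become a methylene link between the ring and the carboxyl group. As drawn, C6-C9 forms, N4-C3 forms and N4-C6 breaks, while C3-C9 drops to a single bond.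

The forecaster pictured the carboxyl group moving from nitrogen to the alkene terminus while the nitrogen lone pair swings onto the internal alkene carbon. It reasoned that a shift through so compact a cyclic array would be poorly aligned in its orbitals, so the barrier should be that of a severe rearrangement. The forecaster argued that the bond from nitrogen to the carboxyl carbon has partial double-bond character, which would have to be given up. It also expected the alkene pi bond to be lost against a product ring that costs energy, so that the step should be endothermic. From this the forecaster inferred a saddle point on the product side, that is, a late one. The new nitrogen-carbon bond should then already be compressed toward its ring value, and the forecaster guessed that the breaking bond would be stretched from a short, amide-like start to about the same distance.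

Now the answer from the calculation, geometry first. The reacting atoms N4, C6, C9 and C3 form a ring of four atoms at the saddle point, and the vibrational analysis returns a single imaginary frequency of 624i cm-1. The ring-closing contact is taken up at once: the optimised saddle point has an N4-C3 distance of 1.84 Å at the transition state, and the same contact ends as an N4-C3 distance of 1.45 Å at the product end of the path. On this distance, the blind forecast of 2.05 Å for N4-C3 at the transition state is 0.21 Å longer than the calculated value. The next bond to ask about is the one that links nitrogen to the carboxyl carbon. It starts from an N4-C6 distance of 1.36 Å at the reactant end of the path and stands at an N4-C6 distance of 1.55 Å at the transition state. The forecast of 2.10 Å for N4-C6 is 0.55 Å longer than the calculated value. The third member of the set, the carbon-carbon contact, shows a C6-C9 distance of 1.87 Å.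

How high is the climb? A convention is needed here: unless something else is named, an energy here is an electronic energy at B3LYP-D3(BJ)/def2-SVP in the gas phase, and a barrier is counted from the minimum at the reactant end of the path. The computed path leads over a barrier of 75.5 kcal/mol in electronic energy above the minimum at the reactant end of the path at B3LYP-D3(BJ)/def2-SVP in the gas phase. For this height, the blind forecast of 55.0 kcal/mol for the barrier in electronic energy above the minimum at the reactant end of the path at B3LYP-D3(BJ)/def2-SVP in the gas phase lies 20.5 kcal/mol under the calculated value. The energy balance of the step is a reaction energy in electronic energy between the minima at the two ends of the path at B3LYP-D3(BJ)/def2-SVP in the gas phase that comes to 19.0 kcal/mol.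

How far have the bonds come at the top? On the measures used, charges are IAO charges and bond orders are Wiberg bond orders in the IAO basis. Bond by bond, C6-C9 has made 56% of its change in bond order at the transition state, and N4-C3 has made 50% of its change in bond order. For the breaking bond, N4-C6 has made 34% of its change in bond order. The alkene bond keeps a bond order of 1.25 for C3-C9. Over the set, on average the three forming and breaking bonds stand at 47% of their change in bond order. Regarding the place of the saddle point on the path, the blind forecast that the transition state would be late does not hold: the saddle point is central.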